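`O=c1o[cH:9][c:5](C(F)(F)F)[cH:7][cH:8]1.c1ccc([C:2]#[CH:4])nc1>>O=C1O[C@@H:9]2[C:5](C(F)(F)F)=[CH:7][C@H:8]1[CH:4]=[C:2]2c1ccccn1`

`O=c1o[cH:9][c:5](C(F)(F)F)[cH:7][cH:8]1.O=[N+]([O-])c1ccc([C:2]#[CH:4])cc1>>O=C1O[C@H:9]2[C:5](C(F)(F)F)=[CH:7][C@@H:8]1[CH:4]=[C:2]2c1ccc([N+](=O)[O-])cc1`

The pair shown is made of two reactions of a single class: from left to right as drawn, a Diels-Alder reaction of a 2-pyrone with an alkyne each time.

In both reactions the left-hand side holds the same pyrone: a six-membered ring of the carbonyl carbon, the ring oxygen, C9, C5, C7 and C8, with the trifluoromethyl group on C5. Beside it stands a terminal alkyne, in which C4 carries hydrogen and C2 carries an aromatic ring. The right-hand side is a single bicyclic molecule. C8 and C9 are its bridgeheads, and three bridges join them: the carbonyl carbon with the ring oxygen, C7 with C5, and C4 with C2.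

Two bonds form, the same two in each reaction: C8-C4 and C9-C2. As drawn, no bond between the labelled atoms is gone, but several change. The triple bond C4-C2 is a double bond on the right-hand side. C7-C5 rises to a double bond, C8-C7 drops to a single bond, and C5-C9 drops to a single bond.

The one group that is changed is the ring on C2, which is an atom whose bonds change. On the left-hand side it stands on the alkyne; on the right-hand side it stands on the same atom, now a member of the C4-C2 bridge and bonded to C9. In the 2-pyridyl member the ring nitrogen is next to the ring carbon bonded to C2. In the 4-nitrophenyl member the nitro group stands para to that ring carbon.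

Either member's reaction energy is a difference between the separate, relaxed molecules of the two sides: right-hand side less left-hand side; reaction energies are ranked with their signs, the more negative being the lower, and not ranked at 1.0 kcal/mol or less apart; only the level changes; the reaction energies stay electronic and in the gas phase; the structures of reactants and products were optimised once, at B3LYP-D3(BJ)/def2-SVP, and both levels use them.

At M06-2X/def2-TZVP, -39.3 kcal/mol is computed as the reaction energy of the 2-pyridyl member, -34.8 kcal/mol as that of the 4-nitrophenyl member; the two differ by 4.5 kcal/mol, with the 2-pyridyl member the lower.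

At ωB97M-V/def2-TZVP the 2-pyridyl member shows a reaction energy of -44.3 kcal/mol, the 4-nitrophenyl member one of -40.0 kcal/mol; the difference comes to 4.3 kcal/mol, and the lower value belongs to the 2-pyridyl member.

The 4-nitrophenyl member's reaction energy less the 2-pyridyl member's equals the energy of an exchange on paper, in which the 4-nitrophenyl member's reaction runs forwards and the 2-pyridyl member's backwards.

From M06-2X/def2-TZVP to ωB97M-V/def2-TZVP, -5.0 kcal/mol is the shift of the 2-pyridyl member's reaction energy and -5.2 kcal/mol that of the 4-nitrophenyl member's: the difference goes from +4.5 kcal/mol to +4.3 kcal/mol, a change of 0.2 kcal/mol.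

For this class the count runs over 533 pairs, which draw on 315 reactions: one reaction energy shifts by 4.8 kcal/mol and a pair's difference by 0.5 kcal/mol (median sizes); in eight pairs out of ten the difference changes by 0.8 kcal/mol at most; a lower member can be named at M06-2X/def2-TZVP in 421 pairs: at ωB97M-V/def2-TZVP the same member is lower in 389, the other in none, and the call is too close in 32; this pair is part of that count.

If a further pair from the class is to be judged, take the difference as it stands at M06-2X/def2-TZVP and use that value at ωB97M-V/def2-TZVP: eight pairs out of ten stay within 0.8 kcal/mol; in 389 of the 421 ranked pairs the lower member stays the same; single reaction energies are shifted at least twice as much, 4.8 kcal/mol against 0.5 kcal/mol in the median; the accuracy of either level is not what these counts test.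

The rule, applied to this pair, misses by 0.2 kcal/mol, within the 0.8 kcal/mol allowed; the 2-pyridyl member stays the lower member, at M06-2X/def2-TZVP and at ωB97M-V/def2-TZVP.

How often such an estimate holds was counted on some computed cases of the class; for further cases it may hold less often.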